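What happens in `C=[C:8]([O:3]O)[NH:4][C:2](=O)O>>O=[C:2](O)[O:3]O.C=[C:8]=[NH:4]`, and how high is its barrier?

C2-O3 has to be made, while N4-C2 and C8-O3 have to be broken. This step is classed by the bonds that change in it: a carbon-oxygen bond forms, a carbon-nitrogen bond breaks, a carbon-oxygen bond breaks and a carbon-nitrogen single bond becomes a double bond; the other members are steps that start from one molecule, taken from two public data sets and computed anew, that share this pattern. Of a structure only the changing bonds, and which of them have an atom in common, decide on membership; 10 non-hydrogen atoms is the largest member's size.

The reactant, `C=[C:8]([NH:4][C:2](=O)O)[O:3]O`, is one open-chain molecule, and no atom in it carries a formal charge. C8 is its branching point: a double bond to a methylene end, a single bond to O3 and a single bond to N4. O3 is the inner oxygen of a hydroperoxy group, and the outer oxygen of that group holds a hydrogen. N4 bears one hydrogen and joins C8 to C2. C2 is the carbon of a carboxyl group, with a carbonyl oxygen and a hydroxyl group, and the nitrogen end is a carbamic acid. From O3 to C2 the drawn path runs through C8 and N4 and is three bonds long. At the saddle point the reacting atoms C2, O3, C8 and N4 form a ring of four atoms. Two molecules result. In `O=[C:2](O)[O:3]O`, C2 bears O3 where it bore N4: a carbonyl carbon with a hydroperoxy group on it. In `C=[C:8]=[NH:4]`, a ketenimine, N4-C8 rises to a double bond, and C8 now stands between two double bonds. N4 now has C8 as its one non-hydrogen neighbour.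

Measured from the minimum at the reactant end of the path, the two barriers share one level, B3LYP-D3(BJ)/def2-SVP, which also gave geometries and harmonic frequencies; the gas counts as ideal, 1 atm, 298.15 K; in this class one molecule passes through the saddle point. The Gibbs free energy of activation is the electronic barrier plus the changes in zero-point energy and thermal enthalpy, plus the entropy term, which is minus the temperature times the change in entropy. This step's barrier: 67.0 kcal/mol in electronic energy, 63.1 kcal/mol in free energy; the correction is -3.9 kcal/mol. A lone molecule gives up neither its translation nor much of its rotation on the way up, so the entropy term stays small: -0.6 kcal/mol. Counted over 134 of the class's steps, the correction has a median of -2.9 kcal/mol; the middle four fifths reach from -4.4 kcal/mol to -1.5 kcal/mol; the step told here lies inside that range. With only the electronic barrier of a further step in hand: take off 2.9 kcal/mol, keep 1.5 kcal/mol as margin; at least four of five counted steps lay inside. What the median correction gives here, 64.1 kcal/mol, misses the computed 63.1 kcal/mol by 1.0 kcal/mol: inside the margin.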